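`CC(C)[C:1]#[N+:4][O-:9].COC[C:7]#[CH:5]>>COC[c:7]1[c:1](C(C)C)[n:4][o:9][cH:5]1`
`CC(C)[C:1]#[N+:4][O-:9].C[C:7]#[CH:5]>>CC(C)[c:1]1[n:4][o:9][cH:5][c:7]1C`
As drawn, from left to right, either reaction is a 1,3-dipolar cycloaddition of a nitrile oxide to an alkyne.

Same in both: the nitrile oxide, with an isopropyl group on C1, C1 triple-bonded to N4, a formal plus charge on N4 and a formal minus charge on O9. Same too: the alkyne is terminal, with its hydrogen on C5 and its substituent on C7. Two bonds form, in the methoxymethyl member and the methyl member alike: C1-C7 and O9-C5. They join the two ends of the chain C1, N4, O9 to the two alkyne carbons. Nothing is drawn as breaking; the triple bonds C1-N4 and C7-C5 of the left side are drawn as ring bonds of the product. The one change is the group on C7: a methylene carrying a methoxy oxygen in the methoxymethyl member, a plain methyl group in the methyl member. That group sits directly on C7, a reacting atom and one end of the new bond C1-C7. In the methoxymethyl member, the ether oxygen lies two bonds away from C7. The products are isoxazoles: five-membered rings closed through O9, N4, C1, C7 and C5, so the isopropyl group and the varied group end up on neighbouring ring carbons.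

At 1.0 kcal/mol or less a gap counts as too close to call; both kinds of energy rest on the geometries computed at B3LYP-D3(BJ)/def2-SVP, and the harmonic frequencies are computed there too; every barrier below is computed at B3LYP-D3(BJ)/def2-SVP in the gas phase; the zero of both barriers is the separated molecules; the zero-point-corrected energy is the electronic energy plus the zero-point energy of the harmonic vibrations.

In electronic energy one finds a barrier of 7.9 kcal/mol for the methoxymethyl member and of 12.7 kcal/mol for the methyl member: the two lie 4.8 kcal/mol apart, and the methoxymethyl member has the lower barrier.

In the zero-point-corrected energy the calculation gives 8.8 kcal/mol for the methoxymethyl member and 13.7 kcal/mol for the methyl member, a gap of 4.9 kcal/mol with the methoxymethyl member as the lower.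

The methoxymethyl member's barrier moves by +0.9 kcal/mol from electronic energy to the zero-point-corrected energy, the methyl member's by +1.0 kcal/mol; the gap between the two, counted as the methyl member's barrier less the methoxymethyl member's, changes from +4.8 kcal/mol to +4.9 kcal/mol, by 0.1 kcal/mol.

For the 182 pairs counted in this class, which 139 reactions make up, a single barrier moves by a median of 0.6 kcal/mol, the gap of a pair by a median of 0.1 kcal/mol, signs left aside; eight of ten gaps stay within 0.3 kcal/mol; among the 99 pairs with a called gap in electronic energy the order is the same in the zero-point-corrected energy for 97, the other way round for none and too close to call for 2; this pair is among those counted.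

With a further pair of the class in view, the gap in electronic energy stands for the gap in the zero-point-corrected energy, give or take 0.3 kcal/mol in eight cases of ten; the barriers themselves move at least twice as far: 0.6 kcal/mol in the median against 0.1 kcal/mol; these numbers are on the change of the kind of energy alone, not on how true the harmonic treatment is.

With 0.1 kcal/mol, the move of this pair's gap lies within the allowance of 0.3 kcal/mol; the pair's order holds: the methoxymethyl member has the lower barrier in electronic energy and in the zero-point-corrected energy.

How often such an estimate holds was counted on some computed cases of the class; for further cases it may hold less often.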